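The bonds to be made and broken are named by the atom labels of the reaction as drawn: `CO[c:9]1o[cH:3][cH:5][cH:6]1.C[N:8]=[O:2]>>CO[C@:9]12O[C@H:3]([CH:5]=[CH:6]1)[N:8](C)[O:2]2`. The step drawn here, read from left to right, is a hetero-Diels-Alder reaction of a diene with a heterodienophile. Two bonds form, C3-N8 and C9-O2. On the left stand two molecules. One is a furan, a five-membered ring with one oxygen atom, whose carbon C9 carries a methoxy group and whose carbon C3 carries a hydrogen; C9 and C3 are both bonded to the ring oxygen. The other is nitrosomethane, in which a methyl group is bonded to N8 and N8 is double-bonded to O2, an oxygen with no further substituent. On the right stands one molecule, a bicycle. Its six-membered ring contains a nitrogen-oxygen single bond and a carbon-carbon double bond, and the former furan oxygen spans that ring as a one-atom bridge. C3-C5 and C6-C9 are double bonds in the furan as drawn, and each drops to a single bond. C5-C6 rises to a double bond. N8-O2 drops to a single bond. In the product, C9 holds the methoxy group, the bridging oxygen, C6 and O2; C3 holds its hydrogen, the bridging oxygen, C5 and N8; N8 holds the methyl group, C3 and O2. Electronic energies in the gas phase are used throughout; each reaction energy is taken between the separate, relaxed molecules of the two sides; both levels are run on one set of geometries, from B3LYP-D3(BJ)/def2-SVP. At B3LYP-D3(BJ)/def2-SVP this step's reaction energy is -10.2 kcal/mol; at B3LYP-D3(BJ)/def2-TZVP it is -5.3 kcal/mol; that is a shift of +4.9 kcal/mol. Within the class, over 648 counted steps, the shift has a median of +6.6 kcal/mol, eight of ten from +4.2 kcal/mol to +7.8 kcal/mol; this step, one of those counted, lies inside that span. For a further step in this class, its reaction energy at B3LYP-D3(BJ)/def2-SVP plus 6.6 kcal/mol stands for the one at B3LYP-D3(BJ)/def2-TZVP; the margin is 2.4 kcal/mol (how far the span above reaches from its median); such a margin covers the move from one level to the other and says nothing of the error left at the second. On this step: -10.2 kcal/mol plus 6.6 kcal/mol gives -3.6 kcal/mol; the value computed at B3LYP-D3(BJ)/def2-TZVP is -5.3 kcal/mol; 1.7 kcal/mol apart, inside the margin. On the same geometries the more reliable ωB97M-V/def2-TZVP gives this step a reaction energy of -13.9 kcal/mol.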